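`C[C:8]1(C)[C:9](=O)[CH:5]=[C:7]1CC#N`

Which bonds have to be made and broken among C5, C7, C8 and C9 in `C[C:8]1(C)[C:9](=O)[CH:5]=[C:7]1CC#N>>C[C:8](C)=[C:7](CC#N)[CH:5]=[C:9]=O`? The step drawn here, read from left to right, is an electrocyclic ring opening of a cyclobutenone to a vinylketene.

The reactant `C[C:8]1(C)[C:9](=O)[CH:5]=[C:7]1CC#N` is built on a four-membered ring of carbon atoms, linked round the ring as C8, C9, C5, C7. C9 is the ketone carbon: it carries a doubly bonded oxygen, and its neighbours in the ring are C8 and C5. C8 is a saturated carbon with two methyl groups and no hydrogen. C5 bears one hydrogen and is joined to C7 by the double bond of the ring. C7 bears a cyanomethyl side chain, a methylene group with a cyano group on its end, and its single bond to C8 completes the ring.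

One bond breaks: C9-C8, the ring bond between the ketone carbon and the carbon with the two methyl groups. C9-C5 rises to a double bond. C7-C8 rises to a double bond. C5-C7 drops to a single bond. No new bond joins two atoms that were apart in the reactant: the three other changes all lie between atoms already bonded to each other.

The product `C[C:8](C)=[C:7]([CH:5]=[C:9]=O)CC#N` is an open chain. C9 now bears two double bonds, one to its oxygen and one to C5, and this ketene end is new. C8 now holds its two methyl groups on a new double bond to C7, and C7 carries the cyanomethyl side chain and a single bond to C5, which keeps its hydrogen.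

Barriers from the reactant at its lowest located minimum, in electronic energy, in the gas phase, on geometries optimised at B3LYP-D3(BJ)/def2-SVP. This step's barrier is 28.8 kcal/mol at B3LYP/def2-SVP and 28.2 kcal/mol at B3LYP-D3(BJ)/def2-SVP: it moves by -0.6 kcal/mol. Its class, 578 steps computed alike, has a median of -0.5 kcal/mol for that change, with eight of ten from -1.3 kcal/mol to +0.1 kcal/mol: this step lies inside that span. Between B3LYP/def2-SVP and B3LYP-D3(BJ)/def2-SVP the class's median move is small, -0.5 kcal/mol: on a next step of this class computed alike it is the allowance that counts: 0.8 kcal/mol around the barrier at B3LYP/def2-SVP with the median added, as in eight of ten or more of these steps. Tried on this step: 28.3 kcal/mol expected, 28.2 kcal/mol found at B3LYP-D3(BJ)/def2-SVP: off by 0.1 kcal/mol, inside the allowance.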